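`O=[C:4]=[CH:3]Br.C1COC([CH:5]=[O:8])O1>>O=[C:4]1[C@H:3](Br)[C@@H:5](C2OCCO2)[O:8]1`

`O=[C:4]=[CH:3]Br.FC(F)[CH:5]=[O:8]>>O=[C:4]1[C@H:3](Br)[C@@H:5](C(F)F)[O:8]1`

Taken from left to right as drawn, the one reaction is a [2+2] cycloaddition of a ketene with a carbonyl compound to a beta-lactone and so is the other.

The single change between the two structures: the 1,3-dioxolan-2-yl member carries a 1,3-dioxolan-2-yl group at the spot where the difluoromethyl member carries a difluoromethyl group. Left-hand side, for both members: two separate molecules. One is the ketene, with bromine and hydrogen on C3 and a double bond from C3 to C4. The other is an aldehyde, with a double bond from C5 to O8. Right-hand side, for both members: one molecule, the beta-lactone, a four-membered ring of C3, C4, O8 and C5, with bromine on C3. Bonds, told once for both: C3-C5 and C4-O8 are new on the right-hand side, and they close the ring. No bond is gone outright, but C3-C4 drops to a single bond and C5-O8 drops to a single bond. Now the changed group. It sits directly on C5, an atom whose bonds change, on both sides: on the left on the aldehyde carbon, on the right on the ring carbon between C3 and O8.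

Two reaction energies within 1.0 kcal/mol of each other are too close to call; otherwise the more negative one is named as the lower; neither the kind of energy nor the medium changes: each number is an electronic reaction energy in the gas phase; structures are not part of the comparison: reactants and products are those optimised at B3LYP-D3(BJ)/def2-SVP for both levels; one definition serves both members: right-hand side less left-hand side, taken between the separate, relaxed molecules of the two sides.

At B3LYP-D3(BJ)/def2-SVP, -42.1 kcal/mol is computed as the reaction energy of the 1,3-dioxolan-2-yl member, -40.4 kcal/mol as that of the difluoromethyl member; the difference comes to 1.7 kcal/mol, and the lower value belongs to the 1,3-dioxolan-2-yl member.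

At ωB97M-V/def2-TZVP the 1,3-dioxolan-2-yl member shows a reaction energy of -42.2 kcal/mol, the difluoromethyl member one of -40.2 kcal/mol: the 1,3-dioxolan-2-yl member is lower in reaction energy by 2.0 kcal/mol.

The difference, the difluoromethyl member's reaction energy less the 1,3-dioxolan-2-yl member's, is what a formal exchange would cost or give: the difluoromethyl member's reaction forwards together with the 1,3-dioxolan-2-yl member's backwards.

Between B3LYP-D3(BJ)/def2-SVP and ωB97M-V/def2-TZVP the shifts in reaction energy are -0.1 kcal/mol for the 1,3-dioxolan-2-yl member, +0.2 kcal/mol for the difluoromethyl member; with its sign, the difference is +1.7 kcal/mol before and +2.0 kcal/mol after the change, 0.3 kcal/mol apart.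

In this class, where 461 pairs of 357 reactions are counted, one reaction energy shifts by 0.8 kcal/mol and a pair's difference by 0.4 kcal/mol (median sizes); in eight pairs out of ten the difference changes by 0.9 kcal/mol at most; ranking is possible at B3LYP-D3(BJ)/def2-SVP for 393 pairs: at ωB97M-V/def2-TZVP the ranking comes out the same in 382, opposite in none, too close to call in 11; this pair was itself counted.

If a further pair from the class is to be judged, no correction is applied: the difference at B3LYP-D3(BJ)/def2-SVP is taken over at ωB97M-V/def2-TZVP, and eight times out of ten that misses by 0.9 kcal/mol or less; in 382 of the 393 ranked pairs the lower member stays the same; one reaction energy alone shifts by 0.8 kcal/mol in the median, at least double the 0.4 kcal/mol of a difference; what is measured is the change of level, not the error of either level.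

This pair's own difference changes by 0.3 kcal/mol between the two settings, within the rule's 0.9 kcal/mol; the ranking is the same both times: the 1,3-dioxolan-2-yl member lies lower at B3LYP-D3(BJ)/def2-SVP and at ωB97M-V/def2-TZVP.

How often such an estimate holds was counted on some computed cases of the class; for further cases it may hold less often.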